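`C[c:9]1[n:10][n:8][cH:5][n:4][n:7]1.CO[C:2]#[C:1]C`

Notes to self, starting from the drawing. C9 bears a methyl group and has N7 and N10 as ring neighbours. C5 bears only a hydrogen and sits between N4 and N8. On the alkyne, C2 carries the methoxy group through its oxygen and C1 carries a methyl group.

The step as drawn: `C[c:9]1[n:10][n:8][cH:5][n:4][n:7]1.CO[C:2]#[C:1]C>>CO[C:2]1=[C:1](C)[C@:9]2(C)[N:10]=[N:8][C@H:5]1[N:4]=[N:7]2`.

As drawn, from left to right, this step is a Diels-Alder reaction of an azine with an alkyne.

Two bonds form: C9-C1 and C5-C2. In the product, N7-N4 and N10-N8 are drawn double, and C1-C2 is drawn double too.

Now the forecaster's line of thought. The forecaster reasoned that the methoxy group would push electron density into the triple bond and make C1 the better nucleophile. It reasoned that C5 would be the stronger acceptor and that the methyl group would weaken C9. The forecaster judged that these electronic preferences would roughly cancel in this pairing. It expected the meeting of the two methyl groups at C9-C1 to hold that bond back, so C5-C2 should change before C9-C1. The forecaster concluded that the path would run in one stage with no intermediate. The forecaster reasoned that the ring methyl would raise the barrier somewhat, but that the activated alkyne would keep it in check. It expected a transition state in the centre of the path, with what the ring gives up balanced by the two strong bonds gained.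

Conventions for my later self: here the level is B3LYP-D3(BJ)/def2-SVP in the gas phase, energies are told in electronic energy and a barrier is measured from the complex of the two partners, save where something else is named. Also, bond orders are Wiberg bond orders in the IAO basis.

Take C9-C1 and C5-C2 on the climb: 26% into the stretch of the path in which the bonds change, the electronic energy at B3LYP-D3(BJ)/def2-SVP in the gas phase stands at 22.2 kcal/mol above the complex of the two partners; C9-C1 is 2.36 Å long (bond order 0.19), C5-C2 is 2.37 Å long (0.15).

Where does the transition state lie? The transition state is reached at 40% of the stretch of the path in which the bonds change.

The climb to it comes out as a barrier that comes to 26.4 kcal/mol in electronic energy above the complex of the two partners at ωB97M-V/def2-TZVP//B3LYP-D3(BJ)/def2-SVP in the gas phase. The computed path itself carries a barrier that comes to 24.5 kcal/mol in electronic energy above the complex of the two partners at B3LYP-D3(BJ)/def2-SVP in the gas phase. The blind forecast of 20.0 kcal/mol for the barrier in electronic energy above the complex of the two partners at B3LYP-D3(BJ)/def2-SVP in the gas phase came out 4.5 kcal/mol too low.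

On its place in the bond changes: the blind forecast that the transition state would be central does not hold: at the transition state the two forming bonds stand, on average, at 30% of their change in bond order; under 40% counts as early and over 60% as late, so it is early; the per cent of the stretch measures something else, the place on the way.

At the saddle point, C9-C1 and C5-C2 are about equally far along at the transition state. The blind forecast that C5-C2 would change before C9-C1 along the path stays open: the calculation does not settle it.

Back to C9-C1 and C5-C2: 50% into the stretch of the path in which the bonds change, the electronic energy at B3LYP-D3(BJ)/def2-SVP in the gas phase stands at 22.8 kcal/mol above the complex of the two partners; C9-C1 is 2.12 Å long (bond order 0.46), C5-C2 is 2.09 Å long (0.41).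

From the point at 50% of that stretch the energy has 56.6 kcal/mol yet to fall to the minimum at the product end of the path. The calculation gives a reaction energy of -33.8 kcal/mol in electronic energy between the minima at the two ends of the path at B3LYP-D3(BJ)/def2-SVP in the gas phase. The blind forecast that the path would run in one stage holds: the path has a single stage.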